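`CN(C)/[CH:8]=[CH:7]/[CH:5]=[CH:4]\[CH:6]=[CH2:2]`

A dimethylamino group is attached to C8, one end of the open chain in `CN(C)/[CH:8]=[CH:7]/[CH:5]=[CH:4]\[CH:6]=[CH2:2]>>CN(C)[C@@H:8]1[CH2:2][CH:6]=[CH:4][CH:5]=[CH:7]1`, and the other end, C2, is a methylene carbon with two hydrogens and no substituent. As drawn, from left to right, this step is a 6 pi electrocyclic ring closure.

The reactant, `[CH2:2]=[CH:6]/[CH:4]=[CH:5]\[CH:7]=[CH:8]\N(C)C`, is an open-chain triene whose six carbons run in the order C8, C7, C5, C4, C6, C2. Its double bonds are C7-C8, C4-C5 and C2-C6, and the single bonds C5-C7 and C6-C4 link them. Each of the five carbons from C8 to C6 carries one hydrogen. The nitrogen carries two methyl groups and is attached directly to C8, a carbon of the double bond C7-C8. That double bond is drawn trans, with the dimethylamino group and C5 on opposite sides of it. The central double bond C4-C5 is drawn cis, with C7 and C6 on the same side of it.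

Reactant and product are isomers, and all the changes lie in the carbon chain. C2-C8 forms and joins the two ends of the chain. C7-C8, C4-C5 and C2-C6 each drop to a single bond, while C5-C7 and C6-C4 each rise to a double bond. No bond breaks outright, and no hydrogen changes its carbon.

The product, `CN(C)[C@H:8]1[CH:7]=[CH:5][CH:4]=[CH:6][CH2:2]1`, is a cyclohexadiene with a new six-membered carbon ring. C8 is now a saturated ring carbon bearing the dimethylamino group and one hydrogen, and it is a stereocentre, drawn here as one enantiomer. C2 is now a ring methylene bonded to C8.

Gas phase, electronic energies, barriers from the reactant at its lowest located minimum; the geometries come from B3LYP-D3(BJ)/def2-SVP. The barrier of this step: 27.4 kcal/mol at B3LYP-D3(BJ)/def2-SVP; 27.9 kcal/mol at B3LYP-D3(BJ)/def2-TZVP; the move, +0.5 kcal/mol. That move has a median of +0.6 kcal/mol in its class (171 steps computed alike) and runs from +0.1 kcal/mol to +1.0 kcal/mol in eight of ten: this step lies inside that span. Add the class's median to a barrier at B3LYP-D3(BJ)/def2-SVP: in eight of ten or more of these steps the sum lay within 0.5 kcal/mol of the barrier at B3LYP-D3(BJ)/def2-TZVP; on a next step of the class allow for as much. On this step itself 27.4 kcal/mol with the median added gives 28.0 kcal/mol, 0.1 kcal/mol from the 27.9 kcal/mol at B3LYP-D3(BJ)/def2-TZVP: within that allowance.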